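Two bonds have to be made in `Fc1ccc([C:7]#[N+:8][CH2-:6])cc1.C[C:5]#[CH:9]>>C[C:5]1=[CH:9][CH2:6][N:8]=[C:7]1c1ccc(F)cc1`: C7-C5 and C6-C9. C7 carries the fluorophenyl ring and C6 is the methylene end of the same molecule. C5 carries the methyl group and C9 is the end carbon of the alkyne. C5-C9 is a triple bond in the alkyne and a double bond in the product, and C7-N8 also goes from a triple bond to a double bond. The product is a ring of five atoms.

As drawn, from left to right, this step is a 1,3-dipolar cycloaddition of a nitrile ylide to an alkyne.

A chemist planning this step asks how high the barrier is. That one word hides two choices. What kind of energy goes into the number? From which starting point is it counted?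

What follows is electronic energy at ωB97M-V/def2-TZVP on geometries from B3LYP-D3(BJ)/def2-SVP in the gas phase, with each barrier counted from the separated molecules, wherever nothing else is named. In the calculation the saddle point stands at a barrier of 10.0 kcal/mol above the separated molecules, in electronic energy at ωB97M-V/def2-TZVP//B3LYP-D3(BJ)/def2-SVP in the gas phase.

Now the kinds of energy, one at a time, starting from that bare electronic value. Zero-point energy comes in next, with a barrier of 11.1 kcal/mol above the separated molecules, in electronic energy with zero-point energy at ωB97M-V/def2-TZVP//B3LYP-D3(BJ)/def2-SVP in the gas phase. Enthalpy brings a barrier of 10.6 kcal/mol above the separated molecules, in enthalpy at ωB97M-V/def2-TZVP//B3LYP-D3(BJ)/def2-SVP in the gas phase. Free energy with harmonic vibrations comes out as a barrier of 21.8 kcal/mol above the separated molecules, in free energy (harmonic, 1 atm) at ωB97M-V/def2-TZVP//B3LYP-D3(BJ)/def2-SVP in the gas phase.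

The treatment of low modes after Grimme gives each vibration an entropy between that of a harmonic oscillator and that of a free rotor, closer to the rotor the softer the vibration, while zero-point energy and enthalpy stay harmonic. That treatment gives a barrier of 22.6 kcal/mol above the separated molecules, in free energy (low modes after Grimme, 1 atm) at ωB97M-V/def2-TZVP//B3LYP-D3(BJ)/def2-SVP in the gas phase.

The standard state is the last thing to change. The harmonic free energy then stands at a barrier of 20.0 kcal/mol above the separated molecules, in free energy (harmonic, 1 M) at ωB97M-V/def2-TZVP//B3LYP-D3(BJ)/def2-SVP in the gas phase. The free energy with the Grimme treatment stands at a barrier of 20.7 kcal/mol above the separated molecules, in free energy (low modes after Grimme, 1 M) at ωB97M-V/def2-TZVP//B3LYP-D3(BJ)/def2-SVP in the gas phase.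

The second choice is the zero. So far the count has started from the separated molecules. The two partners also form a complex, and that complex is a starting point of its own. The computed electronic energy from that point is a barrier of 14.0 kcal/mol above the complex of the two partners, in electronic energy at ωB97M-V/def2-TZVP//B3LYP-D3(BJ)/def2-SVP in the gas phase. From the same complex, free energy comes to a barrier of 16.1 kcal/mol above the complex of the two partners, in free energy (low modes after Grimme, 1 M) at ωB97M-V/def2-TZVP//B3LYP-D3(BJ)/def2-SVP in the gas phase.

The distance between the two zeros also has a figure of its own. Counted from the complex of the two partners the barrier in electronic energy at B3LYP-D3(BJ)/def2-SVP in the gas phase is 5.1 kcal/mol higher than counted from the separated molecules. One caution: in a basis of this size each partner borrows the other's basis functions once the two are close, which lowers the complex and the transition state by a few kcal/mol against the separated molecules (basis-set superposition).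

Where does the step lead? The ring stands at the end of the path. The step has a -89.4 kcal/mol reaction energy between the minima at the two ends of the path, in electronic energy at ωB97M-V/def2-TZVP//B3LYP-D3(BJ)/def2-SVP in the gas phase. The same step has a -85.0 kcal/mol reaction energy between the minima at the two ends of the path, in electronic energy at B3LYP-D3(BJ)/def2-SVP in the gas phase.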